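I start with the drawing: `CC(C)/[CH:7]=[N+:3]1\CCC(=O)[N-:8]1.C[N:1]=[CH2:6]>>CC(C)[C@@H:7]1[N:3]2CCC(=O)[N:8]2[CH2:6][N:1]1C`. On the left stands `CC(C)/[CH:7]=[N+:3]1\CCC(=O)[N-:8]1`. C7 carries an isopropyl group and one hydrogen, and a double bond ties it to N3. N3 bears the formal plus charge. Next to N3 sits N8, with the formal minus charge. N8 is also bonded to a carbonyl carbon. Two methylene carbons lead from that carbonyl carbon back to N3. That ring has five atoms. So C7, N3 and N8 make a chain of three atoms, with N3 as the middle atom. The partner is `C[N:1]=[CH2:6]`. N1 carries a methyl group. C6 is a methylene end, tied to N1 by a double bond.

The step drawn here, read from left to right, is a 1,3-dipolar cycloaddition of an azomethine imine to an imine.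

I list what has to change. Two bonds form: C7-N1 and N8-C6. C7-N3 drops to a single bond. N1-C6 drops to a single bond. On the right stands `CC(C)[C@@H:7]1[N:3]2CCC(=O)[N:8]2[CH2:6][N:1]1C`. The new ring holds C7, N3, N8, C6 and N1. There N3 and N8 carry no formal charge. The isopropyl group stays on C7, and the methyl group stays on N1. C7 now has four different neighbours: the isopropyl group, a hydrogen, N3 and N1.

I want two things from the path: where the transition state lies and how high the barrier is. I need an energy scale now. Unless something else is named, an energy here is an electronic energy at B3LYP-D3(BJ)/def2-SVP in the gas phase and a barrier is counted from the complex of the two partners. One word on bonds too. By bond order is meant the Wiberg bond order in the IAO basis.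

I put my eye on C7-N1 and N8-C6. At 1% of the stretch of the path in which the bonds change, the electronic energy at B3LYP-D3(BJ)/def2-SVP in the gas phase is 2.3 kcal/mol above the complex of the two partners, with C7-N1 at 2.58 Å (bond order 0.07), N8-C6 at 2.54 Å (0.09).

Where does the transition state lie? The transition state lies at 49% of the stretch of the path in which the bonds change. How far have the bond changes come there? Judged by how far the bond changes have come at the transition state, 38% on average (under 40% early, over 60% late), the transition state is early; the per cent of the stretch says where it lies on the way, which is another measure. The calculation has this transition state as endo.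

How high is the barrier? I get a barrier that comes to 9.8 kcal/mol above the complex of the two partners, in electronic energy at B3LYP-D3(BJ)/def2-SVP in the gas phase. Beside it stands a barrier that comes to 11.7 kcal/mol above the complex of the two partners, in electronic energy at ωB97M-V/def2-TZVP//B3LYP-D3(BJ)/def2-SVP in the gas phase. Along the path the bonds change in one stage.

I look again at C7-N1 and N8-C6. At 99% of the stretch of the path in which the bonds change, the electronic energy at B3LYP-D3(BJ)/def2-SVP in the gas phase is 14.7 kcal/mol below the complex of the two partners, with C7-N1 at 1.49 Å (bond order 0.95), N8-C6 at 1.57 Å (0.88). The path goes on beyond the point at 99% of that stretch: the energy there is still 7.8 kcal/mol above the minimum at the product end of the path. The whole step carries a -22.5 kcal/mol reaction energy between the minima at the two ends of the path, in electronic energy at B3LYP-D3(BJ)/def2-SVP in the gas phase.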